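How does this peroxide carry its ethyl group over to the carbonyl carbon at the far end of the chain, and what does the barrier of that step look like?

Look at the groups drawn on the reacting atoms in the step `C[C:7](OO[CH:2]([OH:6])[CH2:3]C)=[O:1]>>C[C:7](OO[CH:2]=[O:6])([OH:1])[CH2:3]C`. The class of this step gathers steps that start from one molecule, drawn from two public data sets and recomputed alike, in each of which, as here, a carbon-carbon bond forms, a hydrogen-oxygen bond forms, a carbon-carbon bond breaks, a hydrogen-oxygen bond breaks, a carbon-oxygen single bond becomes a double bond and a carbon-oxygen double bond becomes a single bond. Membership goes by the changing bonds and by which of them share an atom, not by what else the molecule bears; the largest member has 10 non-hydrogen atoms.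

The reactant, `C[CH2:3][CH:2]([OH:6])OO[C:7](C)=[O:1]`, is an open chain built round an oxygen-oxygen single bond. At one end of that bond stands C2, which bears a hydrogen, the hydroxyl oxygen O6 with its hydrogen H6, and an ethyl group attached through its methylene carbon C3. At the other end stands the carbonyl carbon C7, which bears a methyl group and the double-bonded oxygen O1.

The ethyl group passes from one carbon to the other: C3-C2 breaks and C7-C3 forms. The hydrogen H6 passes from one oxygen to the other: O6-H6 breaks and O1-H6 forms. C2-O6 rises to a double bond, and C7-O1 drops to a single bond. At the saddle point the reacting atoms C2, C3, C7, O1, H6 and O6 form a ring of six atoms. In the product, `C[CH2:3][C:7](C)([OH:1])OO[CH:2]=[O:6]`, C7 carries the ethyl group and the hydroxyl group O1-H6, and C2 is now a formyl carbon.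

The geometries come from B3LYP-D3(BJ)/def2-SVP; the barriers, electronic energies in the gas phase, count from the minimum at the reactant end of the path. From B3LYP/def2-SVP to B3LYP-D3(BJ)/def2-SVP this step's barrier goes from 78.6 kcal/mol to 75.9 kcal/mol: by -2.7 kcal/mol. Among the 178 steps of its class computed alike the median move is -0.9 kcal/mol; between -1.9 kcal/mol and 0.0 kcal/mol lie eight of ten: this step lies under the lower end of that span. Here the allowance outweighs the class's median move, -0.9 kcal/mol; take the barrier at B3LYP/def2-SVP of a next step computed alike and add the median of its class; the barrier at B3LYP-D3(BJ)/def2-SVP should lie within 1.0 kcal/mol of that: in the class itself that held for eight of ten or more of the steps. Left as it stands, this step's 78.6 kcal/mol at B3LYP/def2-SVP lies 2.7 kcal/mol from its barrier at B3LYP-D3(BJ)/def2-SVP; the class's median added gives a sum of 77.7 kcal/mol, 1.8 kcal/mol away: outside the allowance. This step belongs to the 178 steps counted.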